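In `c12ccn(c2[n:5]c[nH]c1=O)[C@H]1[C@H](O)C[C@@H](CO)O1.[Br:4][CH2:1]C=C>>[C@@H]1(CO)C[C@@H](O)[C@@H](O1)n1c2c(cc1)c([nH]c[n+:5]2[CH2:1]C=C)=O.[Br-:4]` we have one bond to make and one to break: N5-C1 forms and C1-Br4 breaks. The step is a displacement of halide from an alkyl halide by a pyridine-type ring nitrogen. Let us read the two sides. In the substrate, N5 stands in the six-membered ring, bonded to a ring carbon bearing hydrogen and to a fusion carbon, and it carries no hydrogen and no formal charge. C1 is the methylene carbon of the allyl bromide, bonded to an alkene carbon and to Br4. In the product, N5 bears the allyl group and a formal positive charge, and Br4 stands alone as bromide with a formal negative charge.

We have three questions for the board. How high is the saddle point between these two sides? Does that height change with the kind of energy? And from what do we count it?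

At the board we fix the setting: gas-phase electronic energy, with barriers counted from the isolated molecules, if nothing else is said. A neural network potential named OrbMol v2 produced both energies and geometries. The saddle point then carries a barrier of 24.5 kcal/mol above the separate molecules, in electronic energy. The path was followed from a single initial conformer.

Now the kind of energy. We go from bare electronic energy to free energy, and the low modes need a word. After Grimme, each vibration's entropy lies between that of a harmonic oscillator and that of a free rotor, the softer vibrations lying closer to the rotor, while zero-point energy and enthalpy stay harmonic. The saddle point now carries a barrier of 39.3 kcal/mol above the separated molecules, in free energy (1 atm, 298 K, low modes after Grimme). Free energy in place of electronic energy lifts the barrier measured from the separate molecules by 14.8 kcal/mol.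

Next, the count itself. Two partners can be counted apart or held as a pair, so where does the count begin? Back in electronic energy, the same saddle point carries a barrier of 32.0 kcal/mol above the complex of both partners, in electronic energy. From the complex of both partners the electronic barrier is 7.5 kcal/mol higher than from the separated molecules. Turning once more to free energy, the same saddle point carries a barrier of 33.8 kcal/mol above the two partners' complex, in free energy. The potential was built to copy ωB97M-V in def2-TZVPD.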